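In `CC[C:3]1=[CH:9][CH:6]=[CH:1][C@@H:8]1[B:7](OC)OC>>CC[C:3]1([B:7](OC)OC)[CH:9]=[CH:6][CH:1]=[CH:8]1`, the ring carbon C8 of the reactant bears the dimethoxyboryl group and one hydrogen, and its ring neighbour C3 bears the ethyl group. The step drawn here, read from left to right, is a [1,5]-sigmatropic shift of a boryl group around a cyclopentadiene ring. The reactant is a five-membered carbon ring in which C8 is the one saturated ring atom, with double bonds at C3-C9 and C6-C1 and a single bond at C9-C6. Boron B7 carries two methoxy groups and is bonded to a single ring carbon, C8. C3 and C8 are bonded to each other, so the new position of B7 is the adjacent ring atom: the B7-C8 bond breaks and the B7-C3 bond forms. C3-C9 and C6-C1 drop to single bonds. In the product, `CC[C:3]1([B:7](OC)OC)[CH:9]=[CH:6][CH:1]=[CH:8]1`, C9-C6 and C8-C1 are the new double bonds, C3 is the saturated ring atom, bearing the ethyl and dimethoxyboryl groups, and C8 has a hydrogen as its sole substituent. Electronic energies in the gas phase, barriers from the reactant at its lowest located minimum; both levels on geometries from B3LYP-D3(BJ)/def2-SVP. This step's barrier reads 20.6 kcal/mol at B3LYP-D3(BJ)/def2-SVP and 21.9 kcal/mol at B3LYP-D3(BJ)/def2-TZVP, a move by +1.3 kcal/mol. Of its class 92 steps are computed alike: for them that move has a median of +0.8 kcal/mol, and eight of ten lie between +0.3 kcal/mol and +1.5 kcal/mol: this step lies inside that span. The class's median added to the barrier at B3LYP-D3(BJ)/def2-SVP estimates the barrier at B3LYP-D3(BJ)/def2-TZVP for a next step computed alike, 0.7 kcal/mol being the allowance: eight of ten or more of the counted steps lay inside. Before anything is added, this step's two barriers stand 1.3 kcal/mol apart; after the median is added the sum, 21.4 kcal/mol, stands 0.5 kcal/mol away, within the allowance. This step is one of the 92 steps counted.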